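Which bonds have to be made and which broken in `COC(=O)[c:9]1c(=O)o[cH:8][cH:3][cH:4]1.C[C:6](Br)=[CH2:2]>>COC(=O)[C@:9]12C(=O)O[C@H:8]([CH:3]=[CH:4]1)[CH2:2][C@:6]2(C)Br`?

As drawn, from left to right, this step is a Diels-Alder reaction of a 2-pyrone with an alkene.

Two bonds are new on the product side: C9-C6 forms and C8-C2 forms. No pair of atoms bonded on the left stands unbonded on the right.

Which molecules meet on the left? `COC(=O)c1cccoc1=O` is the pyrone, a six-membered ring of five carbon atoms and one oxygen atom, with one of its ring carbons a carbonyl carbon. `C=C(C)Br` is the alkene, a chain of three carbon atoms that carries a bromine atom.

What sits at the reacting atoms? C9 carries the ester group, and C6 carries the bromine atom and a methyl group; these two atoms are the ends of C9-C6. C8 carries a hydrogen atom and the ring oxygen, and C2 is a methylene end; these two atoms are the ends of C8-C2.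

What becomes of the double bonds? C9-C4 drops to a single bond, C3-C8 drops to a single bond and C6-C2 drops to a single bond, while C4-C3 rises to a double bond.

What stands on the right? `COC(=O)[C@:9]12[CH:4]=[CH:3][C@H:8]([CH2:2][C@:6]1(C)Br)OC2=O` is one molecule with two bridgehead atoms, C9 and C8, joined by three bridges of two atoms each: the carbonyl carbon with the ring oxygen, C4 with C3, and C6 with C2. Two new six-membered rings are closed. The configuration is drawn as defined at C9, C8 and C6.

In this class two molecules become one; the two reaction energies told here are taken between the separate, relaxed molecules of the two sides, as the product side's energy less the reactant side's; energies, geometries and harmonic frequencies alike come from B3LYP-D3(BJ)/def2-SVP, gas phase; each species counts as an ideal gas at 1 atm, 298.15 K. A correction of +19.2 kcal/mol leads from this step's reaction energy of -23.3 kcal/mol in electronic energy to -4.1 kcal/mol in free energy. By itself the entropy term is +16.1 kcal/mol: of two molecules' translation and rotation only one molecule's is left in the product; beside the entropy term stands +3.1 kcal/mol of zero-point energy and thermal enthalpy. Over 22,021 computed steps of every class in which two molecules become one (up to 28 non-hydrogen atoms), the median of the corrections is +18.1 kcal/mol and four in five fall between +16.1 kcal/mol and +19.7 kcal/mol; so a step of no known class is estimated by its electronic reaction energy plus 18.1 kcal/mol, with 2.0 kcal/mol as the margin. That margin comes from the classes counted, most of them cycloadditions, and does not hold for every class: many steps that join two molecules add only about 15 kcal/mol. Among 317 counted steps of this class the median correction is +18.8 kcal/mol; +18.1 kcal/mol to +19.5 kcal/mol holds four in five; the step told here stands inside that range. The reaction energy in free energy of a further step of this class is estimated by its electronic reaction energy plus 18.8 kcal/mol, the margin being 0.7 kcal/mol, that range's farthest reach from its median; neither margin says how accurate a reaction energy is at this level: each measures the spread of the correction. For this step the count of molecules alone leads to -5.2 kcal/mol, the calculation to -4.1 kcal/mol: a gap of 1.1 kcal/mol, inside the count's margin of 2.0 kcal/mol. With the class known, -23.3 kcal/mol plus 18.8 kcal/mol comes to -4.5 kcal/mol, which leaves 0.4 kcal/mol to the computed -4.1 kcal/mol, inside the class's margin of 0.7 kcal/mol; on this step the class's rule is the closer of the two.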